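`C[Si](C)(C)Cc1ccc[n:4][c:6]1[N:3]=[N+:5]=[N-:1]>>C[Si](C)(C)Cc1ccc[n:4]2[c:6]1[n:3][n:5][n:1]2`

`Fc1ccc[n:4][c:6]1[N:3]=[N+:5]=[N-:1]>>Fc1ccc[n:4]2[n:1][n:5][n:3][c:6]12`

The two reactions drawn here belong to one class: read from left to right, each is an azide-tetrazole ring closure.

What stays the same in both reactions is the core: a pyridine ring with an azide on the carbon next to the ring nitrogen. In the (trimethylsilyl)methyl member and the fluoro member alike, N4 is the ring nitrogen, C6 is the ring carbon that carries the azide, and the azide chain runs from C6 through N3 and N5 to N1 at its free end. The new bond is N4-N1, which joins the free end of the azide to the ring nitrogen. No bond breaks as drawn. C6-N3 gains double-bond character, and N5-N1, drawn double in the azide, ends up inside the new ring. The one group that changes sits on the ring carbon next to C6, on the side away from N4. The (trimethylsilyl)methyl member has a methylene there that carries a trimethylsilyl group, and the fluoro member has a fluorine atom. That carbon is not one of the labelled atoms, and the group stays on it throughout. Each product is a tetrazole fused to the six-membered ring. The new ring has five atoms, four nitrogens and one carbon. It shares the N4-C6 edge with the six-membered ring.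

The zero of both barriers is the reactant at its lowest located minimum; each structure is optimised at B3LYP-D3(BJ)/def2-SVP, and the harmonic frequencies are computed on it at the same level; the numbers compared are barriers at B3LYP-D3(BJ)/def2-SVP in the gas phase; which barrier is the lower is said only for gaps over 1.0 kcal/mol; for the free energies every molecule counts as an ideal gas at 1 atm and 298.15 K.

The barriers in electronic energy are 20.0 kcal/mol for the (trimethylsilyl)methyl member and 21.1 kcal/mol for the fluoro member, a gap of 1.1 kcal/mol with the (trimethylsilyl)methyl member as the lower.

For the (trimethylsilyl)methyl member the barrier in free energy is 20.3 kcal/mol, for the fluoro member it is 21.4 kcal/mol; the gap is 1.1 kcal/mol, and the lower barrier is the (trimethylsilyl)methyl member's.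

The barriers move by +0.3 kcal/mol for the (trimethylsilyl)methyl member and by +0.3 kcal/mol for the fluoro member between electronic energy and free energy: taken as the fluoro member's barrier less the (trimethylsilyl)methyl member's, the gap is +1.1 kcal/mol before the change and after, no move to the tenth.

With 424 pairs of 368 reactions of this class counted, a single barrier moves by a median of 0.3 kcal/mol, the gap of a pair by a median of 0.1 kcal/mol, signs left aside; eight of ten gaps keep within 0.3 kcal/mol; of the 82 pairs whose gap is called in electronic energy, the order is kept in free energy by 79, turned round by none and too close to call for 3; this pair is among those counted.

For a further pair of this class, what the gap is in electronic energy serves as the estimate in free energy, and 0.3 kcal/mol is what eight of ten keep within; a barrier by itself moves by 0.3 kcal/mol in the median, at least twice as far as a gap (0.1 kcal/mol); how true the harmonic treatment is lies outside these numbers.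

The gap of this pair moves by 0.0 kcal/mol, which lies within the 0.3 kcal/mol of eight in ten; the pair's order holds: the (trimethylsilyl)methyl member has the lower barrier in electronic energy and in free energy.

How often such an estimate holds was counted on some computed cases of the class; for further cases it may hold less often.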